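I start with the drawing: `C[C:7]([C:8]#[CH:1])=[CH2:4].[H][H]>>C[C:7](=[C:8]=[CH2:1])[CH3:4]`. C7 carries a methyl group and stands between two carbons: C4, a methylene end, and C8, an alkyne carbon. C1 is the outer alkyne carbon and bears one hydrogen. The product shows where the two atoms of the hydrogen molecule land, one on each outer carbon of this chain. So C1-Ha forms, C4-Hb forms, and Hb-Ha breaks. The chain between them changes as well. C4-C7 drops to a single bond. C7-C8 rises to a double bond. C1-C8 goes from triple to double as drawn. C8 now has a double bond on each side. That settles the drawing.

At the saddle point the reacting atoms form a ring of six atoms: C1, C8, C7, C4 and the two hydrogens. The saddle point and the minima on both sides were optimised at B3LYP-D3(BJ)/def2-SVP. Every other level here is a single point on those geometries. The level is B3LYP-D3(BJ)/def2-SVP in the gas phase and the energies are given in electronic energy, unless something else is named; a barrier is counted from the separated molecules.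

How far does the barrier of this one saddle point differ from level to level? In which direction does each shift go, and how high is each barrier? I take the shifts now, one level at a time. I begin with the level whose name differs only in its suffix. Set against B3LYP-D3(BJ)/def2-SVP, B3LYP/def2-SVP//B3LYP-D3(BJ)/def2-SVP raises the barrier, counted from the separated molecules, by 3.3 kcal/mol, both in electronic energy in the gas phase. Next comes the level with a new name for both functional and basis set. Set against B3LYP-D3(BJ)/def2-SVP, M06-2X/def2-TZVP//B3LYP-D3(BJ)/def2-SVP raises the barrier, counted from the separated molecules, by 8.0 kcal/mol, both in electronic energy in the gas phase. The shifts are settled. Now I turn to the barriers themselves, in the same order, with the geometry's own level at the head. On the geometries optimised at B3LYP-D3(BJ)/def2-SVP, the saddle point's and those of the minima on both sides, the barrier in electronic energy above the separated molecules in the gas phase comes to 35.5 kcal/mol at B3LYP-D3(BJ)/def2-SVP, 38.8 kcal/mol at B3LYP/def2-SVP and 43.5 kcal/mol at M06-2X/def2-TZVP.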